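`CC(C)/[CH:8]=[S+:6]/[O-:2].CC(C)(C)[C:7]#[CH:4]>>CC(C)[C@H:8]1[S:6][O:2][CH:4]=[C:7]1C(C)(C)C`

`CC(C)/[CH:8]=[S+:6]/[O-:2].Fc1c(F)c(F)c([C:7]#[CH:4])c(F)c1F>>CC(C)[C@H:8]1[S:6][O:2][CH:4]=[C:7]1c1c(F)c(F)c(F)c(F)c1F`

The two reactions shown share their class: either one, taken from left to right as drawn, is a 1,3-dipolar cycloaddition of a sulfine (a thiocarbonyl oxide) to an alkyne.

The tert-butyl member and the pentafluorophenyl member differ in one group, the substituent on C7, which is tert-butyl in the tert-butyl member and pentafluorophenyl in the pentafluorophenyl member. The left-hand side of each reaction holds two molecules. One is the sulfine, in which C8 carries an isopropyl group and a hydrogen and is doubly bonded to S6, and S6 is bonded to O2, with a formal positive charge on S6 and a formal negative charge on O2. The other is a terminal alkyne with a triple bond between C7 and C4, where C4 carries a hydrogen. The right-hand side of each reaction holds one molecule with a ring of five atoms, joined in the sequence C8, S6, O2, C4, C7 and back to C8, and it carries no formal charges. Two bonds stand on the right-hand side that are absent from the left-hand side: C8-C7 and O2-C4. C8-S6 drops to a single bond, and C7-C4 drops to a double bond. The changed group sits directly on C7, an atom whose bonds change, on both sides. On the left-hand side C7 is an alkyne carbon bearing the group. On the right-hand side C7 is a ring carbon bearing the group, bonded to C8 and doubly bonded to C4.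

Lower means more negative or less positive, and a lower member is named only where the two differ by more than 1.0 kcal/mol; one definition serves both members: right-hand side less left-hand side, taken between the separate, relaxed molecules of the two sides; the level B3LYP-D3(BJ)/def2-SVP and electronic energy are common to the four reaction energies; the same structures, those optimised in the gas phase, are used in both media.

In the gas phase the reaction energy of the tert-butyl member is -62.8 kcal/mol and that of the pentafluorophenyl member -68.7 kcal/mol; the pentafluorophenyl member's reaction energy is the lower of the two, by 5.9 kcal/mol.

For the reaction energy in a conductor-like polarizable continuum model of toluene the calculation returns -60.1 kcal/mol for the tert-butyl member and -65.9 kcal/mol for the pentafluorophenyl member: the pentafluorophenyl member is lower in reaction energy by 5.8 kcal/mol.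

The pentafluorophenyl member's reaction energy less the tert-butyl member's equals the energy of an exchange on paper, in which the pentafluorophenyl member's reaction runs forwards and the tert-butyl member's backwards.

The step from the gas phase to the conductor-like model of toluene changes the reaction energy of the tert-butyl member by +2.7 kcal/mol and that of the pentafluorophenyl member by +2.8 kcal/mol; the difference between the two changes by 0.1 kcal/mol, from -5.9 kcal/mol to -5.8 kcal/mol.

For 566 pairs from 461 reactions of the class, signs aside, the median is 2.5 kcal/mol for a reaction energy's shift and 0.3 kcal/mol for a difference's change, and 0.5 kcal/mol bounds the change in eight pairs out of ten; a lower member is named in the gas phase in 435 pairs; in the conductor-like model of toluene that member stays lower in 422, gives way in none, and the call is too close in 13; that count includes this pair.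

In the case of one more pair from this class, take the difference in the conductor-like model of toluene to be its value in the gas phase: within 0.5 kcal/mol of that value eight times out of ten; in 422 of the 435 ranked pairs the lower member stays the same; one reaction energy alone shifts by 2.5 kcal/mol in the median, at least double the 0.3 kcal/mol of a difference; the counts compare one setting with the other and give no verdict on the continuum model.

Carried over unchanged, this pair's difference would be off by 0.1 kcal/mol, within the 0.5 kcal/mol allowed; the ranking is the same both times: the pentafluorophenyl member lies lower in the gas phase and in the conductor-like model of toluene.

How often such an estimate holds was counted on some computed cases of the class; for further cases it may hold less often.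

The def2-SVP basis is too small for the bonds of oxidised sulfur. With the geometries unchanged, a better level, ωB97M-V/def2-TZVP, gives gas-phase reaction energies of -49.6 kcal/mol for the tert-butyl member and -54.8 kcal/mol for the pentafluorophenyl member.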